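`Cc1ccc(-c2c[n:1][c:5]([N:3]([C:2](=[O:6])[c:7]3ccccc3)[CH3:4])s2)cc1`

Rings first: a thiazole sits in the middle, a para-tolyl ring hangs on its carbon beside sulfur, and a benzene ring lies at the far end of a benzoyl group. The thiazole carbon C5, between N1 and sulfur, carries the amide nitrogen N3, which also holds the methyl C4 and the carbonyl carbon C2. Here it is: `Cc1ccc(-c2c[n:1][c:5]([N:3]([C:2](=[O:6])[c:7]3ccccc3)[CH3:4])s2)cc1`. The moving part is C2-N3, the bond between the carbonyl carbon and the amide nitrogen. What happens here is a turn around the carbon-nitrogen bond in an N-aryl amide. Keep an eye on C4 and C5, the atoms that swap sides around O6. Both energies and geometries were produced by OrbMol v2 (a neural network potential).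

The forecaster worked blind, with the kind of step, the drawing and a short note on the start, and no number, and reasoned that turning about C2-N3 broke the overlap between the nitrogen lone pair and the carbonyl, so the barrier mainly measured lost amide resonance. That resonance looked already weakened, as the thiazole, attached through its electron-poor carbon C5, competed for the same lone pair, while the benzoyl ring, conjugating with the carbonyl, eased its demand on nitrogen a little. The forecaster therefore put the barrier below that of a simple dialkyl amide and somewhat below that of an ordinary anilide carrying a methyl on nitrogen, with partial relief of ring-methyl crowding at the transition state lowering it further. In the first minimum, with the methyl beside the oxygen, it saw the usual preference of tertiary aromatic amides, which kept the ring's electrons away from the oxygen lone pairs, at the cost of conjugation as the two rings twisted and stacked. In the second minimum it pictured the thiazole lying nearly flat, its sulfur in attractive contact with O6, N1 by the methyl without severe clash and the benzoyl ring twisted away from C4. It judged that this attraction and the regained ring conjugation outweighed the usual preference, leaving the second minimum slightly lower. At the saddle point it pictured nitrogen losing double-bond character and pyramidalising, which stretched the axis.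

Now the numbers. In the first minimum C4 stands on the side of O6, and in the second minimum C5 does. The zero is the first minimum, with gas-phase electronic energy, where nothing else is named. The turn costs a 9.9 kcal/mol barrier in electronic energy. The path started from a single initial conformer. The second minimum sits 1.9 kcal/mol below the first in electronic energy. The second minimum faces a return barrier of 11.8 kcal/mol in electronic energy. The same climb carries a barrier of 10.0 kcal/mol in free energy (298 K, one atmosphere, Grimme's treatment of low modes), and in free energy at 298 K the end lies at -1.2 kcal/mol against the start.

Next, the geometry along the path. C2-N3 is 1.38 Å in the first minimum, 1.45 Å at the transition state and 1.38 Å in the second minimum. The sum of the three bond angles at N3 moves from 359° through about 350° at the saddle to 360°. The torsion O6-C2-N3-C4 reads 73° at the saddle, against about 10° in the first minimum and about 165° in the second minimum. At the saddle point the torsion angle O6-C2-N3-C5 comes to -68°; it is about -160° in the first minimum and about -10° in the second minimum. At the transition state C4 and C5 straddle the carbonyl plane and lean toward O6. C5-N3 turns as well on the way: the departure from flat about C5-N3 is about 55° in the first minimum, about 15° in the transition state and about 5° in the second minimum. The group joined through C2-C7 turns as well. In the first minimum C2-O6 is 1.21 Å, at the transition state 1.20 Å, in the second minimum 1.22 Å, and C2-C7 is 1.50 Å in the first minimum, 1.49 Å at the transition state and 1.50 Å in the second minimum. OrbMol v2 was trained to match ωB97M-V/def2-TZVPD. Another route to flag. Only one of the two paths over the top was computed.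

Time to score the forecast. The forecast of 11.5 kcal/mol for the barrier in electronic energy turned out 1.6 kcal/mol too high. For end minus start in electronic energy the guess stood at -1.0 kcal/mol, 0.9 kcal/mol too high. For the axis at the saddle point the guess, 1.45 Å, equals what was computed.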